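Two bonds have to change in `CCO[C:1]1=[CH:9][C@H:3]([B:8]2OCCO2)[CH:6]=[CH:4]1>>CCO[C:1]1=[CH:4][C@@H:6]([B:8]2OCCO2)[CH:3]=[CH:9]1`: B8-C3 breaks and B8-C6 forms. The reactant has a five-membered carbon ring of C1, C9, C3, C6 and C4, with an ethoxy group on C1. Boron, held in its own ring with two oxygens, stands on C3. C3 and C6 are neighbours in the ring, so boron passes to the next ring carbon. The double bonds have to shift as well: C1-C9 drops to a single bond, C6-C4 drops to a single bond, C3-C9 rises to a double bond and C4-C1 rises to a double bond.

As drawn, from left to right, this step is a [1,5]-sigmatropic shift of a boryl group around a cyclopentadiene ring. The two sides of this step are mirror images of one molecule, which a drawing without stereo marks does not show: the step is degenerate.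

The saddle point and the minima on both sides were optimised at B3LYP-D3(BJ)/def2-SVP in the gas phase. Every other level here is a single point on those structures. What remains open comes in turn. How high is the barrier at the geometry's own level? What do the other levels give for it? What separates the two ends of the step? How far from the geometry's own value does each barrier stand?

A word on the energies: unless the sentence names something else, read every energy as electronic energy at B3LYP-D3(BJ)/def2-SVP in the gas phase and every barrier as measured from the reactant at its lowest located minimum. For the passage of boron from C3 to C6, the calculation finds a barrier that comes to 16.2 kcal/mol in electronic energy above the reactant at its lowest located minimum at B3LYP-D3(BJ)/def2-SVP in the gas phase.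

The single points on those structures come next, level after level. The geometry's own level, stripped of its dispersion term, yields a barrier that comes to 17.8 kcal/mol in electronic energy above the reactant at its lowest located minimum at B3LYP/def2-SVP//B3LYP-D3(BJ)/def2-SVP in the gas phase. Next comes a barrier that comes to 15.9 kcal/mol in electronic energy above the reactant at its lowest located minimum at M06-2X/def2-TZVP//B3LYP-D3(BJ)/def2-SVP in the gas phase. The saddle point then carries a barrier that comes to 14.9 kcal/mol in electronic energy above the reactant at its lowest located minimum at PBE0-D3(BJ)/def2-TZVP//B3LYP-D3(BJ)/def2-SVP in the gas phase. The remaining level brings a barrier that comes to 17.6 kcal/mol in electronic energy above the reactant at its lowest located minimum at ωB97X-D/def2-TZVP//B3LYP-D3(BJ)/def2-SVP in the gas phase.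

Now the two ends of the step. At the geometry's own level the calculation returns a 0.0 kcal/mol reaction energy in electronic energy between the reactant and the product, each at its lowest located minimum at B3LYP-D3(BJ)/def2-SVP in the gas phase. The first single point brings a 0.0 kcal/mol reaction energy in electronic energy between the reactant and the product, each at its lowest located minimum at B3LYP/def2-SVP//B3LYP-D3(BJ)/def2-SVP in the gas phase. The second brings a 0.0 kcal/mol reaction energy in electronic energy between the reactant and the product, each at its lowest located minimum at M06-2X/def2-TZVP//B3LYP-D3(BJ)/def2-SVP in the gas phase. The third brings a 0.0 kcal/mol reaction energy in electronic energy between the reactant and the product, each at its lowest located minimum at PBE0-D3(BJ)/def2-TZVP//B3LYP-D3(BJ)/def2-SVP in the gas phase. The fourth brings a 0.0 kcal/mol reaction energy in electronic energy between the reactant and the product, each at its lowest located minimum at ωB97X-D/def2-TZVP//B3LYP-D3(BJ)/def2-SVP in the gas phase.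

The distances from the geometry's own level remain, taken in the same order. What does the dispersion term contribute at this saddle point? At B3LYP-D3(BJ)/def2-SVP, in electronic energy, the D3(BJ) dispersion term lowers the barrier, counted from the reactant at its lowest located minimum, by 1.6 kcal/mol. And M06-2X/def2-TZVP, how far from the reference does it stand? With B3LYP-D3(BJ)/def2-SVP as the reference, M06-2X/def2-TZVP//B3LYP-D3(BJ)/def2-SVP moves the barrier, counted from the reactant at its lowest located minimum, by no more than 0.3 kcal/mol, in electronic energy in the gas phase: the two values count as about the same. What of PBE0-D3(BJ)/def2-TZVP? With B3LYP-D3(BJ)/def2-SVP as the reference, PBE0-D3(BJ)/def2-TZVP//B3LYP-D3(BJ)/def2-SVP gives a barrier, counted from the reactant at its lowest located minimum, that is 1.3 kcal/mol lower, in electronic energy in the gas phase. And ωB97X-D/def2-TZVP, the level still open? With B3LYP-D3(BJ)/def2-SVP as the reference, ωB97X-D/def2-TZVP//B3LYP-D3(BJ)/def2-SVP gives a barrier, counted from the reactant at its lowest located minimum, that is 1.4 kcal/mol higher, in electronic energy in the gas phase.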